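In `C[Si:6](C)(C)[N:7]1CC[C@@H](C(F)(F)F)[C:2]1=[O:5]` a trimethylsilyl group stands on N7, and the neighbouring C2 carries O5 as a carbonyl oxygen; the product side is `C[Si:6](C)(C)[O:5][C:2]1=[N:7]CC[C@H]1C(F)(F)F`, with the trimethylsilyl group on O5. As drawn, from left to right, this step is a 1,3-shift of a silyl group from nitrogen to oxygen. The reactant is a lactam with a ring of five atoms. Its nitrogen N7 has three partners: Si6, C2 and a methylene carbon of the ring. C2 is the carbonyl carbon of the lactam, and its other ring neighbour is a stereocentre that bears a trifluoromethyl group and one hydrogen. The product is a cyclic silyl imidate, an isomer of the reactant, and both molecules are neutral as drawn. In it, O5 has two partners, Si6 and C2, while N7 has two ring partners, C2 and the methylene carbon. The Si6-O5 bond is new on the product side, and the Si6-N7 bond is gone. Si6 passes from N7 to O5 with its three methyl groups. The N7-C2 bond rises to a double bond, and the C2-O5 bond drops to a single bond. Electronic energies in the gas phase are used throughout; the geometries come from B3LYP-D3(BJ)/def2-SVP and stay the same at both levels; reaction energies are differences between the reactant and the product, each at its lowest located minimum. The reaction energy of this step is 6.7 kcal/mol at B3LYP-D3(BJ)/def2-SVP, 4.7 kcal/mol at B3LYP-D3(BJ)/def2-TZVP; the shift is -2.0 kcal/mol. Over 198 counted steps of this class, shifts run from -2.3 kcal/mol to -1.5 kcal/mol in eight cases of ten, with a median of -1.7 kcal/mol; this step is among those counted and lies inside that span. With a further step of this class in hand, its reaction energy at B3LYP-D3(BJ)/def2-SVP less 1.7 kcal/mol stands for the one at B3LYP-D3(BJ)/def2-TZVP, give or take 0.6 kcal/mol (how far that span reaches from its median); such a margin covers the move from one level to the other and says nothing of the error left at the second. Applied to this step, the rule turns 6.7 kcal/mol into 5.0 kcal/mol (less 1.7 kcal/mol); the calculation at B3LYP-D3(BJ)/def2-TZVP has 4.7 kcal/mol, 0.3 kcal/mol away, inside the margin.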